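Start with what sits on the reacting atoms. In `COC(=O)[C:9]#[N+:2][S-:6]`, C9 carries the methyl ester group and is triple-bonded to N2, which bears the formal positive charge. S6, next to N2, bears the formal negative charge. In `CCC[C:4]#[N:1]`, C4 carries a propyl chain and is triple-bonded to N1. The whole change as drawn is `COC(=O)[C:9]#[N+:2][S-:6].CCC[C:4]#[N:1]>>CCC[c:4]1[s:6][n:2][c:9](C(=O)OC)[n:1]1`. Two bonds form, C9-N1 and S6-C4. The ester group stays on C9 and the propyl chain stays on C4. The product is a five-membered ring holding one sulfur, two nitrogens and two carbons.

As drawn, from left to right, this step is a 1,3-dipolar cycloaddition of a nitrile sulfide to a cyano group.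

A synthetic chemist reading this result asks how high the barrier is. Two questions stand behind that one: from which starting point is it counted, and how far does the number move when the method changes?

The level is ωB97M-V/def2-TZVP//B3LYP-D3(BJ)/def2-SVP in the gas phase, the energies are given in electronic energy and a barrier is counted from the separated molecules, unless something else is named. For this step the calculation arrives at a barrier of 7.9 kcal/mol at ωB97M-V/def2-TZVP//B3LYP-D3(BJ)/def2-SVP in the gas phase, in electronic energy, above the separated molecules.

The two partners can also sit side by side as a complex, the minimum at the reactant end of the path and a starting point of its own. The same saddle point then carries a barrier of 16.3 kcal/mol at ωB97M-V/def2-TZVP//B3LYP-D3(BJ)/def2-SVP in the gas phase, in electronic energy, above the complex of the two partners.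

How far apart do the two starting points lie? Counted from the complex of the two partners the barrier in electronic energy at B3LYP-D3(BJ)/def2-SVP in the gas phase is 10.5 kcal/mol higher than counted from the separated molecules. One caution: in a basis of this size each partner borrows the other's basis functions once the two are close, which lowers the complex and the transition state by a few kcal/mol against the separated molecules (basis-set superposition).

Now keep the structures and change the method. On the geometries optimised at B3LYP-D3(BJ)/def2-SVP, the saddle point's and those of the minima on both sides, the barrier in electronic energy above the separated molecules in the gas phase comes to 4.6 kcal/mol at B3LYP-D3(BJ)/def2-SVP, 3.6 kcal/mol at PBE0-D3(BJ)/def2-SVP, 9.8 kcal/mol at ωB97X-D/6-311+G(d,p) and 7.9 kcal/mol at ωB97M-V/def2-TZVP. Read as a shift, in electronic energy in the gas phase, the change from B3LYP-D3(BJ)/def2-SVP to ωB97X-D/6-311+G(d,p)//B3LYP-D3(BJ)/def2-SVP raises the barrier, counted from the separated molecules, by 5.2 kcal/mol.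

The path ends at the ring. The step has a reaction energy of -41.0 kcal/mol at B3LYP-D3(BJ)/def2-SVP in the gas phase, in electronic energy, between the minima at the two ends of the path. The step shows a reaction energy of -50.5 kcal/mol at ωB97M-V/def2-TZVP//B3LYP-D3(BJ)/def2-SVP in the gas phase, in electronic energy, between the minima at the two ends of the path.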